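Start with the groups that sit on the reacting atoms, as drawn in `COC(OC)[C-:8]([CH:5]=[CH2:4])[N+:2]#[C:6]C>>COC(OC)[C:8]1=[CH:5][CH2:4][C:6](C)=[N:2]1`. The step drawn here, read from left to right, is a 1,5-electrocyclisation of a C-vinyl nitrile ylide.

C8 carries the formal negative charge of the reactant and has three neighbours. One is a dimethoxymethyl group, a single carbon bearing two methoxy groups and one hydrogen. The second is C5, the inner carbon of a vinyl group, and the third is N2. C5 bears one hydrogen, and its partner C4 bears two, which makes C4 the methylene end of that vinyl group. N2 carries the formal positive charge, with a single bond to C8 and a triple bond to C6. C6 has only one other neighbour, a methyl group. Read from one end to the other, the reacting atoms form an open chain of five: C4, C5, C8, N2, C6. The methylene end stands at one terminus, and the carbon with the methyl group stands at the other.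

The two ends of that chain are what get joined: C6-C4 forms, and it is the one new bond of the step. C5-C4 drops to a single bond. C8-C5 rises to a double bond. C6-N2, drawn as a triple bond in the reactant, is drawn as a double bond in the product. C8-N2 is drawn as a single bond on both sides, so the drawing alone shows no change there. Nothing is added or lost, and one molecule gives one molecule. What is new in the product is an uncharged five-membered ring with one nitrogen, in which C4 is the ring methylene between C5 and C6.

Counted from the reactant at its lowest located minimum; in this class one molecule passes through the saddle point; all at B3LYP-D3(BJ)/def2-SVP, geometries and harmonic frequencies too, as an ideal gas at 298.15 K and 1 atm. A Gibbs free energy of activation adds to the electronic barrier the changes in zero-point energy, thermal enthalpy and, times minus the temperature, entropy. A correction of +0.7 kcal/mol leads from 12.3 kcal/mol in electronic energy to 13.0 kcal/mol in free energy. The entropy term alone comes to +1.9 kcal/mol: a single molecule keeps its translation and nearly all its rotation on the way to the saddle point. In the 66 reactions counted for this class the median correction is +0.7 kcal/mol, four in five from -0.2 kcal/mol to +1.0 kcal/mol; here it lies inside that range. For a further reaction of the class: its electronic barrier plus 0.7 kcal/mol, margin 0.9 kcal/mol: enough in at least four of five counted reactions. 12.3 kcal/mol plus 0.7 kcal/mol makes 13.0 kcal/mol; computed: 13.0 kcal/mol; the gap, 0.0 kcal/mol, lies inside the margin.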